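Start with what the drawing can settle. In `CCC(=O)[C@@H:6]([O:7][CH:4]=[CH2:2])[CH:1]=[CH2:8]` the carbon C6 bears four things: a hydrogen, the oxygen O7, the carbonyl carbon of a propanoyl group, and C1 of a vinyl group whose methylene end is C8. O7 bears a second vinyl group: C4 is joined to O7, and C2 is its methylene end. Read from end to end, the chain C2, C4, O7, C6, C1, C8 holds six atoms, and the ketone group sits on C6, right beside O7.

What must change can be read from `CCC(=O)[C@@H:6]([O:7][CH:4]=[CH2:2])[CH:1]=[CH2:8]>>CCC(=O)/[CH:6]=[CH:1]\[CH2:8][CH2:2][CH:4]=[O:7]`. C2-C8 forms and O7-C6 breaks. C4-O7 rises to a double bond and C6-C1 rises to a double bond. C2-C4 drops to a single bond and C1-C8 drops to a single bond. The product carries an aldehyde group at C4 and keeps the ketone group on C6, now an alkene carbon.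

All four paths make these same changes, so the bonds cannot tell them apart. Only their names can. At the transition state the reacting atoms form a ring of six atoms, and that ring is a boat or a chair. The new alkene comes out Z, as `CCC(=O)/C=C\CCC=O`, or E, as `CCC(=O)/C=C/CCC=O`. That gives four paths: boat Z-alkene, boat E-alkene, chair Z-alkene and chair E-alkene.

Three things have to be known before anything can be said. How far have the bonds come at each transition state? How high is each barrier? And what, in numbers, sets the transition states apart?

The bonds come under scrutiny at once. By bond order is meant the Wiberg bond order in the IAO basis, by charge the IAO charge, at B3LYP-D3(BJ)/def2-SVP. The two forming and breaking bonds have made 41% of their change in bond order on average at the transition state of the boat Z-alkene path, and the two forming and breaking bonds have made 42% of their change in bond order on average at the transition state of the boat E-alkene path. The two forming and breaking bonds have made 39% of their change in bond order on average at the transition state of the chair Z-alkene path, and the two forming and breaking bonds have made 39% of their change in bond order on average at the transition state of the chair E-alkene path.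

Bond orders alone leave the energies open. How high, then, is each saddle point? Barriers are counted from the reactant at its lowest located minimum; unless something else is named they are given in electronic energy, in the gas phase, at ωB97M-V/def2-TZVP//B3LYP-D3(BJ)/def2-SVP. In the calculation, in rising order of the barrier in electronic energy above the reactant at its lowest located minimum at ωB97M-V/def2-TZVP//B3LYP-D3(BJ)/def2-SVP in the gas phase: the chair Z-alkene path, 31.6 kcal/mol; the chair E-alkene path, 32.8 kcal/mol; the boat Z-alkene path, 36.8 kcal/mol, and the boat E-alkene path, 36.9 kcal/mol, about the same.

What can be said of the two chair paths? Of these four, the chair Z-alkene path is favoured over the chair E-alkene path, of the paths computed. As to the gap, the barrier in electronic energy above the reactant at its lowest located minimum at ωB97M-V/def2-TZVP//B3LYP-D3(BJ)/def2-SVP in the gas phase of the chair E-alkene path lies 1.2 kcal/mol above that of the chair Z-alkene path. And with the alkene geometry held at Z, what does the ring shape do? The barrier in electronic energy above the reactant at its lowest located minimum at ωB97M-V/def2-TZVP//B3LYP-D3(BJ)/def2-SVP in the gas phase of the chair Z-alkene path lies 5.2 kcal/mol below that of the boat Z-alkene path. The four paths span a range of 5.3 kcal/mol between the lowest and the highest value of the barrier in electronic energy above the reactant at its lowest located minimum at ωB97M-V/def2-TZVP//B3LYP-D3(BJ)/def2-SVP in the gas phase in the series.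

Does the energy of the products set the paths apart? Computed for each path, in rising order of the reaction energy in electronic energy between the separate, relaxed molecules of the two sides at ωB97M-V/def2-TZVP//B3LYP-D3(BJ)/def2-SVP in the gas phase: the boat E-alkene path, -19.1 kcal/mol, and the boat Z-alkene path, -19.1 kcal/mol, and the chair E-alkene path, -19.1 kcal/mol, and the chair Z-alkene path, -19.1 kcal/mol, about the same.

So the transition states themselves need a closer look. Which of the two bonds, C2-C8 or O7-C6, has moved further? O7-C6 is further along than C2-C8 at the transition state of the boat Z-alkene path, and at the transition state of the boat E-alkene path, O7-C6 is further along than C2-C8. O7-C6 is further along than C2-C8 at the transition state of the chair Z-alkene path, and O7-C6 is further along than C2-C8 at the transition state of the chair E-alkene path.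

How evenly do the two bonds move? Here the calculation has this ordering: in rising order of the synchronicity at the transition state: the boat E-alkene path, 0.53, and the boat Z-alkene path, 0.54, about the same; the chair E-alkene path, 0.62, and the chair Z-alkene path, 0.64, about the same.

Where on the way to the product does each saddle point lie? The transition state of the boat Z-alkene path is central, and the transition state of the boat E-alkene path is central. The transition state of the chair Z-alkene path is early, and the transition state of the chair E-alkene path is early.

What does the departing oxygen carry at each saddle point? The structures have a charge of -0.43 e on O7 at the transition state of the boat Z-alkene path and a charge of -0.43 e on O7 at the transition state of the boat E-alkene path. Beside them stand a charge of -0.41 e on O7 at the transition state of the chair Z-alkene path and a charge of -0.43 e on O7 at the transition state of the chair E-alkene path.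

One check remains: what does the method used for the structures give on its own? It gives a barrier on the boat Z-alkene path of 28.1 kcal/mol in electronic energy above the reactant at its lowest located minimum at B3LYP-D3(BJ)/def2-SVP in the gas phase. Beside that stands a barrier on the boat E-alkene path of 28.4 kcal/mol in electronic energy above the reactant at its lowest located minimum at B3LYP-D3(BJ)/def2-SVP in the gas phase. Then comes a barrier on the chair Z-alkene path of 24.4 kcal/mol in electronic energy above the reactant at its lowest located minimum at B3LYP-D3(BJ)/def2-SVP in the gas phase. Next comes a barrier on the chair E-alkene path of 26.0 kcal/mol in electronic energy above the reactant at its lowest located minimum at B3LYP-D3(BJ)/def2-SVP in the gas phase.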